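One bond has to be made in `c1c(ccc(c1)Cl)-c1[c:3]c([nH]n1)N(C[CH:9]=[CH2:1])C(=O)c1cc2c(cc1)cccc2>>n1c([c:3]2c(N(C[CH:9][CH2:1]2)C(=O)c2ccc3c(c2)cccc3)[nH]1)-c1ccc(Cl)cc1`: C1-C3, between the terminal methylene carbon C1 of the allyl group and the ring carbon C3 of the pyrazole. None is drawn as breaking, while C1-C9 turns into a single bond. What happens here is a closure of a six-membered ring by an aryl radical at an allyl group. In the reactant C3 carries the unpaired electron, and its two ring neighbours bear the chlorophenyl group and the amide nitrogen. That nitrogen also holds the naphthoyl group and the methylene group of the allyl chain. C9, the inner alkene carbon, is bonded to that methylene group, and in the product it carries the unpaired electron. How far apart do C1 and C3 stand at the transition state, and how far has C1-C9 stretched there? How large is the barrier, and where does the step finish? For the alkene, the calculation returns C1-C9 at 1.32 Å at the path's start. The two bonds in question appear with C1-C3 at 2.31 Å at the transition state and C1-C9 measuring 1.35 Å at the saddle. The new ring carries C1-C3 measuring 1.50 Å at the end of the path, beside C1-C9 measuring 1.49 Å at the path's product end. The energy of the step comes next. Energies and coordinates stem from OrbMol v2 (a neural network potential). For the energies, gas-phase free energy (low modes after Grimme, 298 K, 1 atm) is meant, counted from the reactant-side minimum. The step has a barrier of 7.5 kcal/mol. For the step as a whole, the computation gives a reaction energy of -42.0 kcal/mol, from the first minimum to the last. The path started from one starting conformer. The potential imitates ωB97M-V with def2-TZVPD.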